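The bond to be broken in `C[Si](C)(C)[C:6]1=[CH:9][C:4](=O)[C@@H:1]1C#N>>C[Si](C)(C)/[C:6]([CH:9]=[C:4]=O)=[CH:1]/C#N` is C4-C1; no pair of atoms is newly joined, and the bonds to be made are second bonds between atoms that are already neighbours, C4-C9 and C6-C1, while C9-C6 gives up one of its two bonds. As drawn, from left to right, this step is an electrocyclic ring opening of a cyclobutenone to a vinylketene.

The reactant is a four-membered carbon ring, running C1, C4, C9, C6 and back to C1. C6 and C9 share the double bond of the ring and C4 is its carbonyl carbon, with the oxygen outside the ring. C1 is the saturated ring carbon and the drawn stereocentre: it bears a hydrogen and a cyano group, and it is bonded to both C4 and C6. C6 bears a trimethylsilyl group and C9 bears a hydrogen. The cyano group and the trimethylsilyl group therefore stand on neighbouring ring atoms, C1 and C6.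

C4-C1 breaks, which opens the ring between the carbonyl carbon and the carbon that bears the cyano group. C4-C9 rises to a double bond, C9-C6 drops to a single bond, and C6-C1 rises to a double bond. The product is an open chain: C4 is now the central carbon of a ketene unit, with double bonds to C9 and to the oxygen, and C1 is now an alkene carbon that is no longer a stereocentre. As drawn, the trimethylsilyl and cyano groups lie on opposite sides of the new C6-C1 double bond.

Both barriers count from the minimum at the reactant end of the path, at B3LYP-D3(BJ)/def2-SVP in the gas phase, with geometries and harmonic frequencies of that level; in this class one molecule passes through the saddle point. Added here is the change in zero-point energy, the energy that a molecule's vibrations keep even at absolute zero. 23.0 kcal/mol in electronic energy, 21.4 kcal/mol with zero-point energy: a correction of -1.6 kcal/mol. Four in five of 96 counted reactions of the class show a correction from -1.8 kcal/mol to -1.4 kcal/mol, median -1.6 kcal/mol. A margin of 0.2 kcal/mol around the electronic barrier less 1.6 kcal/mol took in at least four in five of these reactions: keep it for a further reaction. Here: 23.0 kcal/mol less 1.6 kcal/mol leaves 21.4 kcal/mol, against 21.4 kcal/mol computed: 0.0 kcal/mol apart, inside the margin.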